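On the left of `C[N+:4](C)([O-:7])[CH2:5][CH2:2]CCl>>C[N:4](C)[OH:7].ClC[CH:2]=[CH2:5]`, N4 carries a formal positive charge, two methyl groups, the oxygen O7 with a formal negative charge, and the methylene carbon C5. C5 is joined to C2, which bears H2 and a chloromethyl group. O7 and H2 lie four bonds apart through N4, C5 and C2. As drawn, from left to right, this step is a Cope elimination. Two bonds break, H2-C2 and C5-N4, and one forms, H2-O7. One product is dimethylhydroxylamine, where O7 now bears the former H2 and neither N4 nor O7 carries a formal charge. The other is allyl chloride: C2-C5 rises to a double bond, leaving C5 a terminal methylene end and C2 holding the chloromethyl group. Barriers from the reactant at its lowest located minimum, in electronic energy, in the gas phase, on geometries optimised at B3LYP-D3(BJ)/def2-SVP. This step's barrier reads 19.0 kcal/mol at B3LYP-D3(BJ)/def2-SVP and 20.6 kcal/mol at B3LYP-D3(BJ)/def2-TZVP, a move by +1.6 kcal/mol. The class's own record, 58 steps computed alike: a median move of +2.9 kcal/mol, eight of ten from +1.7 kcal/mol to +3.7 kcal/mol: this step lies under the lower end of that span. For a next step of this class computed alike, add the class's median to its barrier at B3LYP-D3(BJ)/def2-SVP and allow 1.2 kcal/mol either way for the barrier at B3LYP-D3(BJ)/def2-TZVP: the sum lay that near in eight of ten or more of the steps counted. Left as it stands, this step's 19.0 kcal/mol at B3LYP-D3(BJ)/def2-SVP lies 1.6 kcal/mol from its barrier at B3LYP-D3(BJ)/def2-TZVP; the class's median added gives a sum of 21.9 kcal/mol, 1.3 kcal/mol away: outside the allowance. This step belongs to the 58 steps counted.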